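`O=[N+]([O-])c1ccc(/[CH:9]=[CH:3]/[O:7][CH2:6][C:5]#[CH:2])cc1`

Notes to self on this one. The ring of reacting atoms at the saddle point has six atoms, and going round it they are C9, C3, O7, C6, C5 and C2. The step as drawn is `O=[N+]([O-])c1ccc(/[CH:9]=[CH:3]/[O:7][CH2:6][C:5]#[CH:2])cc1>>O=[N+]([O-])c1ccc([C@H:9]([CH:2]=[C:5]=[CH2:6])[CH:3]=[O:7])cc1`. As drawn, from left to right, this step is a propargyl Claisen-type [3,3]-sigmatropic rearrangement to an allene.

Start with the reactant. It is an ether with two different carbon arms on O7. One arm is the vinyl side: C3 is bonded to O7 and carries one hydrogen, and C3 is double-bonded to C9. C9 carries one hydrogen and the aryl ring, a benzene ring with a nitro group para to C9. The other arm is the propargyl side: O7 is bonded to C6, a methylene carbon, C6 is bonded to C5, and C5 is triple-bonded to C2, the alkyne end, which carries one hydrogen. C9 and C2 are the two ends of this chain of six atoms, and in the reactant they are unbonded. Apart from hydrogens, the one substituent on the chain is the aryl ring at C9.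

The product is an aldehyde with an allene on the carbon next to the carbonyl. C9 is a stereocentre as drawn, with four different groups: its hydrogen, the aryl ring, C3 as the aldehyde carbon, and C2 as the end of the allene. C9 keeps its hydrogen and its aryl ring on both sides of the arrow.

Now the bonds, reading from one side to the other. The C9-C2 bond forms, joining the two ends of the chain. O7-C6 breaks, which cuts the propargyl arm from the oxygen. C3-O7 rises to a double bond, the carbonyl of the aldehyde. C9-C3 drops to a single bond. C6-C5 rises to a double bond, and C5-C2 drops from a triple to a double bond, so C2, C5 and C6 end up as the allene, with C5 as its middle carbon and C6 as a methylene end. The bonds of the aryl ring and the nitro group stay as drawn.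

How far a bond has come means the share that it has made of its change in Wiberg bond order between the path's two ends; energies are electronic, at B3LYP-D3(BJ)/def2-SVP, in the gas phase, counted from the minimum at the reactant end of the path. The barrier comes to 27.1 kcal/mol, the reaction energy to -18.5 kcal/mol. The saddle point in numbers: C9-C2 2.25 Å (bond order 0.29) and O7-C6 1.86 Å (bond order 0.47). At the saddle point the two forming and breaking bonds have come 40% of their way on the mean; its class, 120 steps computed alike, has a median of 38%, with eight of ten from 32% to 41%: this step lies at the upper edge of that span. Of these steps the half with a reaction energy of -24.9 kcal/mol or under has its saddle points at a median of 37%, the other half at 40%: in this class the bonds have come less far at the saddle points of the more downhill steps; this step is of the less downhill half. Three classes computed alike, in the order of their median reaction energies, each with that median and with the median of how far the bonds have come at its saddle points: a 1,3-dipolar cycloaddition of a diazo compound to an alkyne, 233 steps: -44.0 kcal/mol, 27%; this step's class, 120 steps: -24.9 kcal/mol, 38%; a Cope rearrangement, 509 steps: -2.0 kcal/mol, 49%.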